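Which groups sit on or next to the reacting atoms in `[CH:5]#[N+:2][NH-:4].COC(=O)[CH:7]=[C:1](C)C>>COC(=O)[C@@H:7]1[NH:4][N:2]=[CH:5][C:1]1(C)C`?

As drawn, from left to right, this step is a 1,3-dipolar cycloaddition of a nitrile imine to an alkene.

On the left stands the nitrile imine, a chain of three atoms. C5 is its carbon end and bears one hydrogen. N4 is its nitrogen end and also bears one hydrogen. N2, the middle atom, bears none. As drawn, N2 has a formal positive charge and N4 a formal negative charge, and the molecule as a whole is neutral.

What does the alkene bring? Its double bond joins C7 and C1. C7 bears one hydrogen and the methyl ester group, whose carbonyl carbon is bonded directly to C7. C1 bears two methyl groups and no hydrogen.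

Which atoms of the two molecules become bonded? C5 bonds to C1, the carbon with the two methyl groups, and N4 bonds to C7, the carbon with the ester group. So two bonds form: C5-C1 and N4-C7.

What becomes of the bonds already there? C1-C7 drops to a single bond. C5-N2, a triple bond on the left, stands as a double bond on the right. N2-N4 is drawn as a single bond on both sides. Both formal charges are gone on the right.

What is new in the product? It holds one new five-membered ring of three carbons and two nitrogens. In this ring C1 bears its two methyl groups, C7 bears its hydrogen and the ester group and is drawn with a defined configuration, and N4 keeps its hydrogen.

B3LYP-D3(BJ)/def2-SVP, gas phase, for energies, geometries and harmonic frequencies alike; in this class two molecules meet at the saddle point, and both barriers count from the separated molecules.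

The energy that vibrations keep at absolute zero, the zero-point energy, differs between starting point and saddle point: that difference is added.

This reaction's barrier: 4.9 kcal/mol in electronic energy, 6.3 kcal/mol with zero-point energy; the correction is +1.4 kcal/mol.

Over 176 counted reactions of the class: a median of +1.4 kcal/mol, +0.8 kcal/mol to +1.6 kcal/mol for four in five.

Adding 1.4 kcal/mol to the electronic barrier of each of these reactions gave the one with zero-point energy to within 0.6 kcal/mol in at least four cases in five: the margin to keep.

Here: 6.3 kcal/mol by the sum, 6.3 kcal/mol by the calculation: 0.0 kcal/mol apart, inside the margin.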